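`COCc1cccc[c:8]1[N+:6]#[C-:1]`

Note to self, bonds to keep straight: C8-C1 forms and C8-N6 breaks. Reactant `[C-:1]#[N+:6][c:8]1ccccc1COC`, product `COCc1cccc[c:8]1[C:1]#[N:6]`. In the reactant, ring carbon C8 carries N6, which bears the formal plus charge, and N6 carries the terminal C1, which bears the formal minus charge. In the product, C8 carries C1 and N6 is the terminal atom, with no formal charges left. On both sides, N6 and C1 are joined by a triple bond. The six-membered ring and the methoxymethyl group on the neighbouring ring carbon stay as drawn.

The step drawn here, read from left to right, is a rearrangement of an isocyanide to a nitrile.

The saddle point and the minima on both sides were optimised at B3LYP-D3(BJ)/def2-SVP in gas phase. Every other level here is a single point on those structures. Three things to pin down for later: how high is the saddle point above the reactant, how far does that number differ from level to level, and what reaction energy goes with each level? Convention for these notes: energies are given in electronic energy at B3LYP-D3(BJ)/def2-SVP in the gas phase, unless something else is named, and a barrier is counted from the reactant at its lowest located minimum.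

Shifts come before barriers, one single-point level at a time. Start here: going from B3LYP-D3(BJ)/def2-SVP to M06-2X/def2-TZVP//B3LYP-D3(BJ)/def2-SVP, in electronic energy in the gas phase, lowers the barrier, counted from the reactant at its lowest located minimum, by 4.0 kcal/mol. For the other single-point level, going from B3LYP-D3(BJ)/def2-SVP to ωB97X-D/6-311+G(d,p)//B3LYP-D3(BJ)/def2-SVP, in electronic energy in the gas phase, lowers the barrier, counted from the reactant at its lowest located minimum, by 3.6 kcal/mol.

Now the barriers themselves, with the geometry's own level at the head of the line. Keeping the structures of the saddle point and of the minima on both sides as B3LYP-D3(BJ)/def2-SVP gave them, the barrier in electronic energy above the reactant at its lowest located minimum in the gas phase is 40.9 kcal/mol at B3LYP-D3(BJ)/def2-SVP, 37.0 kcal/mol at M06-2X/def2-TZVP and 37.3 kcal/mol at ωB97X-D/6-311+G(d,p).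

The remaining question concerns the two ends of the step, the reactant and the product. For the step as drawn, the calculation gives a reaction energy of -19.4 kcal/mol in electronic energy between the separate, relaxed molecules of the two sides at B3LYP-D3(BJ)/def2-SVP in the gas phase. Next in the same order comes a reaction energy of -19.7 kcal/mol in electronic energy between the separate, relaxed molecules of the two sides at M06-2X/def2-TZVP//B3LYP-D3(BJ)/def2-SVP in the gas phase. The third entry for my notes is a reaction energy of -21.2 kcal/mol in electronic energy between the separate, relaxed molecules of the two sides at ωB97X-D/6-311+G(d,p)//B3LYP-D3(BJ)/def2-SVP in the gas phase.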